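I start with the drawing. Here is the phenyl member as a reaction: `C[S@@:6](=O)[O:9][CH2:5][C:4](c1ccccc1)=[CH2:3]>>C[S@:6](=O)([CH2:3][C:4](c1ccccc1)=[CH2:5])=[O:9]`. I read along the chain. S6 carries a methyl group and an oxo oxygen, and it is joined to O9. O9 sits on C5. C5 is joined to C4. C4 carries the phenyl ring and a double bond to C3. Now the second member: `[CH2:3]=[C:4]([CH2:5][O:9][S@@:6](C)=O)[Si](C)(C)C`. I see the same chain, with a trimethylsilyl group on C4 in place of the phenyl ring. That is the one change.

What must happen? C3-S6 forms. C5-O9 breaks. C3-C4 drops to a single bond, and C4-C5 and S6-O9 each rise to a double bond. At the transition state the reacting atoms form a ring of five atoms. I fix where the change sits. C4 keeps its three neighbours. C3 and C5 are neighbours of C4, and each of them gains or loses a bond. So the varied group stands next to both reacting ends.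

Next I ask what this does to the barrier. The forecaster reasoned that the allyl fragment would carry partial positive charge at the transition state, shared between C3 and C5. It reasoned that a group on the central carbon would not stabilise that charge by direct conjugation. The forecaster expected the phenyl group to give up part of its conjugation with the starting alkene. The forecaster argued that silicon would push electron density into the allyl unit through the sigma bond, with no conjugation to lose. It concluded that the trimethylsilyl member should have the lower barrier. The forecaster reasoned that the effect should pass only through a nodal carbon, and it guessed a figure for the gap. The level is ωB97M-V/def2-TZVP//B3LYP-D3(BJ)/def2-SVP in the gas phase and the energies are given in electronic energy, unless something else is named; a barrier is counted from the reactant at its lowest located minimum. On the order of the two barriers, the blind forecast that the trimethylsilyl member would have the lower barrier holds: the barrier in electronic energy above the reactant at its lowest located minimum at ωB97M-V/def2-TZVP//B3LYP-D3(BJ)/def2-SVP in the gas phase for the phenyl member, 36.5 kcal/mol, is higher than that for the trimethylsilyl member, 34.6 kcal/mol. The blind forecast of 1.5 kcal/mol for the gap by which the trimethylsilyl member would lie below the other, both barriers taken in electronic energy above the reactant at its lowest located minimum at ωB97M-V/def2-TZVP//B3LYP-D3(BJ)/def2-SVP in the gas phase, came out 0.4 kcal/mol too small, which counts as a hit. For the pair I note that the barrier in electronic energy above the reactant at its lowest located minimum at ωB97M-V/def2-TZVP//B3LYP-D3(BJ)/def2-SVP in the gas phase of the phenyl member lies 1.9 kcal/mol above that of the trimethylsilyl member.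

Now the transition states. By bond order is meant the Wiberg bond order in the IAO basis, at B3LYP-D3(BJ)/def2-SVP. The varied group stands next to both ends of the allyl chain. I take the bonds at those ends, C3-S6 and then C5-O9. I look at phenyl: at the transition state of the phenyl member, C3-S6 is less advanced than C5-O9. I turn to trimethylsilyl: at the transition state of the trimethylsilyl member, C3-S6 is less advanced than C5-O9. Setting the pair side by side, the two members are about the same in the mean share of their change in bond order that the two forming and breaking bonds have made, the share of its change in bond order that C3-S6 has made, the share of its change in bond order that C5-O9 has made and the synchronicity, all at the transition state. Where on the path do they stand? The transition state is central in both members. Where does the step end? The reaction energy in electronic energy between the separate, relaxed molecules of the two sides at ωB97M-V/def2-TZVP//B3LYP-D3(BJ)/def2-SVP in the gas phase for the trimethylsilyl member, -12.7 kcal/mol, is lower than that for the phenyl member, -11.1 kcal/mol. I finish with the barriers at the level of the geometries: the barrier in electronic energy above the reactant at its lowest located minimum at B3LYP-D3(BJ)/def2-SVP in the gas phase for the trimethylsilyl member, 33.7 kcal/mol, is lower than that for the phenyl member, 36.1 kcal/mol.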